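I start at the reactant end, where the two molecules still have every bond as drawn. The step in full: `[CH2:3]=[O+:5][O-:7].CCCC1([OH:8])CCCC1>>CCCC1([O:8][CH2:3][O:5][OH:7])CCCC1`. The step drawn here, read from left to right, is an addition of the O-H bond of a single water or alcohol molecule across a carbonyl oxide, computed in the gas phase.

I read the left side atom by atom. The small molecule is a chain of three heavy atoms. C3 carries two hydrogens and a double bond to O5. O5 carries a formal plus charge, and O7, at the end of the chain, carries a formal minus charge. The other molecule has a ring of five carbons. One ring carbon bears a three-carbon chain and a hydroxyl group. That hydroxyl group is O8 with H8.

Now the right side. The chain reads O8, C3, O5, O7, H8, and the formal charges are gone. The ring and the three-carbon chain stand as they did on the left. O5 stays bonded to O7 on both sides.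

I count the changes. C3-O8 forms. O7-H8 forms. O8-H8 breaks. That makes two bonds formed and one broken. C3-O5 drops to a single bond. H8 is bonded to O8 on the left and to O7 on the right. O8 has to give up H8 and take up C3. I commit to that reading and go on.

I have the bonds. Now I need the path, and I set my terms for it. Energies are given in electronic energy at B3LYP-D3(BJ)/def2-SVP in the gas phase and a barrier is counted from the complex of the two partners, unless something else is named. The bond orders are of Wiberg's kind, in the IAO basis and the charges are IAO charges.

I keep my eye on H8, C3 and O8 on the climb. 25% into the stretch of the path in which the bonds change, the electronic energy at B3LYP-D3(BJ)/def2-SVP in the gas phase stands at 6.1 kcal/mol above the complex of the two partners; C3-O8 is 2.08 Å long (bond order 0.29), O7-H8 is 1.64 Å long (0.17), O8-H8 is 1.02 Å long (0.70).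

How high does the climb go? The climb comes out as a 6.1 kcal/mol barrier at B3LYP-D3(BJ)/def2-SVP in the gas phase, in electronic energy, above the complex of the two partners. Beside it stands a 4.1 kcal/mol barrier at ωB97M-V/def2-TZVP//B3LYP-D3(BJ)/def2-SVP in the gas phase, in electronic energy, above the complex of the two partners.

Where does the transition state lie? The transition state comes at 29% of the stretch of the path in which the bonds change.

How far have the three bonds moved there? At the transition state the three forming and breaking bonds stand, on average, at 19% of their change in bond order; under 40% counts as early and over 60% as late, so it is early; the per cent of the stretch measures something else, the place on the way.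

And where does C3-O8 stand at that point, set against the two bonds to H8? C3-O8 is further along than O7-H8 at the transition state, and at the transition state, O8-H8 is less advanced than C3-O8.

Do O7-H8 and O8-H8 change one after the other, or as a pair? Along the path O7-H8 and O8-H8 change together. The path has a single stage.

I go on along the path and look at O7-H8, O8-H8 and C3-O8 once more. 76% into the stretch of the path in which the bonds change, the electronic energy at B3LYP-D3(BJ)/def2-SVP in the gas phase stands at 21.5 kcal/mol below the complex of the two partners; C3-O8 is 1.61 Å long (bond order 0.84), O7-H8 is 0.99 Å long (0.74), O8-H8 is 1.65 Å long (0.13).

The point at 76% of that stretch is not the path's end: its energy stands 15.5 kcal/mol above the minimum at the product end of the path. The calculation gives a reaction energy of -37.0 kcal/mol at B3LYP-D3(BJ)/def2-SVP in the gas phase, in electronic energy, between the minima at the two ends of the path.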